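The step as drawn is `CC(C)(c1ccc(F)cc1)[C:8]#[CH:9].C[B:6](Cl)[Cl:7]>>CC(C)(c1ccc(F)cc1)/[C:8](=[CH:9]/[Cl:7])[B:6](C)Cl`. What sits on the reacting atoms? C8 and C9 are the two carbons of a triple bond. C8 carries a carbon with two methyl groups and a para-fluorophenyl ring, and C9 is the terminal carbon with its one hydrogen. B6 carries a methyl group and two chlorine atoms, and Cl7 is one of those two.

What has to change? In the product B6 stands on C8 and Cl7 stands on C9, while the methyl group and the other chlorine stay on boron. So two new bonds are needed, C8-B6 and C9-Cl7, and B6-Cl7 breaks. C8-C9 is drawn triple on the left and double on the right. The step drawn here, read from left to right, is a haloboration of an alkyne, boron and the halogen adding to one side over four centres.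

A sceptic asks where the structures behind any energy come from. The saddle point and the minima on both sides were optimised at B3LYP-D3(BJ)/def2-SVP, and every other level named here is a single point on those geometries. Two questions stay open. How high is this saddle point, and how much does the figure depend on the level? And where does the product side lie?

Every energy needs a convention: unless the sentence names something else, read every energy as electronic energy at B3LYP-D3(BJ)/def2-SVP in the gas phase and every barrier as measured from the separated molecules. The figure to start from is a barrier of 15.3 kcal/mol at B3LYP-D3(BJ)/def2-SVP in the gas phase, in electronic energy, above the separated molecules. What does a second level give for this saddle point? The calculation arrives at a barrier of 19.2 kcal/mol at ωB97M-V/def2-TZVP//B3LYP-D3(BJ)/def2-SVP in the gas phase, in electronic energy, above the separated molecules. A third level has to be heard as well, and it brings a barrier of 21.1 kcal/mol at ωB97X-D/def2-TZVP//B3LYP-D3(BJ)/def2-SVP in the gas phase, in electronic energy, above the separated molecules. The fourth level keeps that name for the method and changes the basis set, and the result is a barrier of 19.2 kcal/mol at ωB97X-D/6-311+G(d,p)//B3LYP-D3(BJ)/def2-SVP in the gas phase, in electronic energy, above the separated molecules.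

Now the product side, which needs its own check. The starting figure here is a reaction energy of -17.4 kcal/mol at B3LYP-D3(BJ)/def2-SVP in the gas phase, in electronic energy, between the separate, relaxed molecules of the two sides. The second level gives a reaction energy of -13.3 kcal/mol at ωB97M-V/def2-TZVP//B3LYP-D3(BJ)/def2-SVP in the gas phase, in electronic energy, between the separate, relaxed molecules of the two sides. From the third level comes a reaction energy of -14.2 kcal/mol at ωB97X-D/def2-TZVP//B3LYP-D3(BJ)/def2-SVP in the gas phase, in electronic energy, between the separate, relaxed molecules of the two sides. The fourth level closes the series with a reaction energy of -14.8 kcal/mol at ωB97X-D/6-311+G(d,p)//B3LYP-D3(BJ)/def2-SVP in the gas phase, in electronic energy, between the separate, relaxed molecules of the two sides.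

One question remains for the saddle point: how big is each shift against the level of the optimisation? Taking the second level, in electronic energy in the gas phase, the change from B3LYP-D3(BJ)/def2-SVP to ωB97M-V/def2-TZVP//B3LYP-D3(BJ)/def2-SVP raises the barrier, counted from the separated molecules, by 3.9 kcal/mol. For the third, in electronic energy in the gas phase, the change from B3LYP-D3(BJ)/def2-SVP to ωB97X-D/def2-TZVP//B3LYP-D3(BJ)/def2-SVP raises the barrier, counted from the separated molecules, by 5.8 kcal/mol. For the fourth, in electronic energy in the gas phase, the change from B3LYP-D3(BJ)/def2-SVP to ωB97X-D/6-311+G(d,p)//B3LYP-D3(BJ)/def2-SVP raises the barrier, counted from the separated molecules, by 3.9 kcal/mol.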